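Bonds to make and break in `C/[CH:9]=[CH:2]/[CH:8]=[CH:1]/Cl.N#C/[CH:3]=[CH:4]/Cl>>C[C@@H:9]1[CH:2]=[CH:8][C@H:1](Cl)[C@H:4](Cl)[C@H:3]1C#N`: C9-C3 and C1-C4 form, and C9-C2, C8-C1 and C3-C4 each drop to a single bond. As drawn, from left to right, this step is a Diels-Alder reaction.

On the left stand two molecules. The diene `C/[CH:9]=[CH:2]/[CH:8]=[CH:1]/Cl` is an open chain of the four carbons C9, C2, C8 and C1, with double bonds C9-C2 and C8-C1 joined by the single bond C2-C8, and both double bonds are drawn trans. C9 carries a methyl group and C1 carries a chlorine. The partner `N#C/[CH:3]=[CH:4]/Cl` is a trans alkene whose double bond C3-C4 carries a cyano group on C3 and a chlorine on C4. On the right stands one molecule, `C[C@@H:9]1[CH:2]=[CH:8][C@H:1](Cl)[C@H:4](Cl)[C@H:3]1C#N`, with a six-membered carbon ring running C9, C2, C8, C1, C4, C3 and back to C9. C2-C8 rises to a double bond, the one double bond of that ring. The methyl-bearing and cyano-bearing carbons are now neighbours, and so are the two chlorine-bearing carbons. C9, C1, C4 and C3 are all stereocentres, each drawn with a defined configuration.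

All energies are electronic energies in the gas phase; the geometries come from B3LYP-D3(BJ)/def2-SVP and stay the same at both levels; a reaction energy is the difference between the separate, relaxed molecules of the two sides. This step's reaction energy is -32.0 kcal/mol at B3LYP/def2-SVP and -43.4 kcal/mol at B3LYP-D3(BJ)/def2-SVP: a shift of -11.4 kcal/mol. Within the class, over 4,069 counted steps, shifts run from -11.3 kcal/mol to -7.7 kcal/mol in eight cases of ten, with a median of -9.3 kcal/mol; this step, one of those counted, lies under that span. For a further step of this class, take 9.3 kcal/mol off the value at B3LYP/def2-SVP, and the result estimates its reaction energy at B3LYP-D3(BJ)/def2-SVP; the margin is 2.0 kcal/mol (how far the span above reaches from its median); the margin is on the shift between the two levels alone, not on how accurate either level is. On this step: -32.0 kcal/mol less 9.3 kcal/mol gives -41.3 kcal/mol; at B3LYP-D3(BJ)/def2-SVP the calculation gives -43.4 kcal/mol, 2.1 kcal/mol away, outside the margin.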